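`C[Si](C)(C)[N:3]=[N+:6]=[N-:4].COC[CH:1]=[CH2:2]>>COC[C@H:1]1[N:3]([Si](C)(C)C)[N:6]=[N:4][CH2:2]1`

`C[Si](C)(C)[N:3]=[N+:6]=[N-:4].CC(=O)N[CH:1]=[CH2:2]>>CC(=O)N[C@H:1]1[N:3]([Si](C)(C)C)[N:6]=[N:4][CH2:2]1`

Read from left to right, both reactions drawn here are of one class: each is a 1,3-dipolar cycloaddition of an azide to an alkene.

Both the methoxymethyl member and the acetamido member start from the same azide, trimethylsilyl azide: a chain of three nitrogens, N3, N6 and N4, with the trimethylsilyl group on N3. Both alkenes also have the same reacting core, a C1-C2 double bond with C2 as the bare methylene end. Note for later: N3-C1 forms and N4-C2 forms, so two new bonds tie the two ends of the azide chain to the two alkene carbons. C1-C2 drops to a single bond, and N3-N6 drops to a single bond. No bond breaks outright.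

The one group that changes sits directly on C1, an atom that takes a new bond. In the methoxymethyl member, the alkene is allyl methyl ether: the group is joined to C1 through its methylene carbon, and the ether oxygen sits on that methylene. In the acetamido member, the group is joined to C1 through the amide nitrogen, which also carries a hydrogen and the acetyl carbonyl.

Each product is a five-membered ring of N3, N6, N4, C2 and C1, with a double bond between N6 and N4. The trimethylsilyl group stays on N3, and the varied group stays on C1.

Two barriers that lie 1.0 kcal/mol or less apart count as too close to call; both levels use one set of geometries, optimised at B3LYP-D3(BJ)/def2-SVP; the kind of energy and the medium stay the same throughout: electronic energy, in the gas phase; the two barriers have the same kind of zero: the separated molecules.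

The barriers at B3LYP-D3(BJ)/def2-SVP are 16.5 kcal/mol for the methoxymethyl member and 14.1 kcal/mol for the acetamido member; the gap is 2.4 kcal/mol, and the lower barrier is the acetamido member's.

The methoxymethyl member comes to a barrier of 22.1 kcal/mol at ωB97M-V/def2-TZVP, the acetamido member to one of 20.7 kcal/mol, a gap of 1.4 kcal/mol with the acetamido member as the lower.

The change from B3LYP-D3(BJ)/def2-SVP to ωB97M-V/def2-TZVP moves the methoxymethyl member's barrier by +5.6 kcal/mol and the acetamido member's by +6.6 kcal/mol; taken as the acetamido member's barrier less the methoxymethyl member's, the gap is -2.4 kcal/mol at B3LYP-D3(BJ)/def2-SVP and -1.4 kcal/mol at ωB97M-V/def2-TZVP, a move of 1.0 kcal/mol.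

Taking the counted pairs of the class together, 490 pairs of 505 reactions, the same change of level moves a barrier by 6.2 kcal/mol in the median and a pair's gap by 0.4 kcal/mol, sizes without sign; eight of ten gaps move by 0.8 kcal/mol or less; where the gap is called at B3LYP-D3(BJ)/def2-SVP, in 278 pairs, the order holds at ωB97M-V/def2-TZVP in 240, turns in none and is too close to call in 38; this pair is among those counted.

When a further pair of the class is taken up, the gap at B3LYP-D3(BJ)/def2-SVP carries over to ωB97M-V/def2-TZVP as it is, within 0.8 kcal/mol in eight cases of ten; the barriers themselves move at least twice as far: 6.2 kcal/mol in the median against 0.4 kcal/mol; these numbers leave aside how near either level comes to the truth.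

Worked on this pair: a move of 1.0 kcal/mol, beyond the allowance of 0.8 kcal/mol; and the order stands: the lower barrier is the acetamido member's at B3LYP-D3(BJ)/def2-SVP and at ωB97M-V/def2-TZVP.

How often such an estimate holds was counted on some computed cases of the class; for further cases it may hold less often.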